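`C[Si](C)(C)C[N:5]=[N+:3]=[N-:4].FC[C:6]#[CH:9]`

What does exchanging the vinyl group on N5 of an azide for a (trimethylsilyl)methyl group do to its cycloaddition with the alkyne `C#CCF`?

The two reactions as drawn are `C[Si](C)(C)C[N:5]=[N+:3]=[N-:4].FC[C:6]#[CH:9]>>C[Si](C)(C)C[n:5]1[n:3][n:4][c:6](CF)[cH:9]1` for the (trimethylsilyl)methyl member and `C=C[N:5]=[N+:3]=[N-:4].FC[C:6]#[CH:9]>>C=C[n:5]1[n:3][n:4][c:6](CF)[cH:9]1` for the vinyl member. The azides are `C[Si](C)(C)C[N:5]=[N+:3]=[N-:4]` and `C=C[N:5]=[N+:3]=[N-:4]`. In each azide N3 is the central nitrogen, bonded to N5 and to the terminal N4. The alkyne is the same in both reactions: C9 is its terminal carbon, and C6 carries the fluoromethyl group. Both reactions form the same two bonds, N5-C9 and N4-C6. The group that varies sits directly on N5, an atom that gains a bond. In one member a methylene joins N5 to the silicon. In the other, a carbon-carbon double bond begins at the atom bonded to N5.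

From these structures the forecaster reasoned that the carbon-silicon bond would push electron density into the azide and raise its filled frontier orbital. It expected this to help the azide act as the electron-rich partner toward the weakly withdrawing fluoromethyl alkyne. The vinyl group should conjugate with the azide and stabilise the separated molecule. The forecaster thought that this conjugation would spread the reacting orbital away from the nitrogens. It argued that N5 would commit its electrons to the new bond to C9 and that the stabilisation would be lost along the way. The vinyl group should also withdraw electrons by induction. The forecaster concluded that the (trimethylsilyl)methyl member would have the lower barrier and that the gap between the two could be put into a figure.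

Unless the sentence names something else, read every energy as electronic energy at ωB97M-V/def2-TZVP on geometries from B3LYP-D3(BJ)/def2-SVP in the gas phase and every barrier as measured from the separated molecules. On the order of the two barriers, the blind forecast that the (trimethylsilyl)methyl member would have the lower barrier holds: the barrier in electronic energy above the separated molecules at ωB97M-V/def2-TZVP//B3LYP-D3(BJ)/def2-SVP in the gas phase for the (trimethylsilyl)methyl member, 16.0 kcal/mol, is lower than that for the vinyl member, 18.4 kcal/mol. The blind forecast of 2.0 kcal/mol for the gap by which the (trimethylsilyl)methyl member would lie below the other, both barriers taken in electronic energy above the separated molecules at ωB97M-V/def2-TZVP//B3LYP-D3(BJ)/def2-SVP in the gas phase, came out 0.4 kcal/mol too small, which counts as a hit. With the (trimethylsilyl)methyl group on N5 in place of the vinyl group, the barrier in electronic energy above the separated molecules at ωB97M-V/def2-TZVP//B3LYP-D3(BJ)/def2-SVP in the gas phase of the (trimethylsilyl)methyl member lies 2.4 kcal/mol below that of the vinyl member.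

Next come the two transition states, taken bond by bond. By bond order is meant the Wiberg bond order in the IAO basis, at B3LYP-D3(BJ)/def2-SVP. The bond to ask about is N5-C9, on the atom that carries the group, and beside it stands N4-C6 at the other end of the azide. At the transition state of the (trimethylsilyl)methyl member, N5-C9 and N4-C6 are about equally far along, and at the transition state of the vinyl member, N5-C9 and N4-C6 are about equally far along. Set side by side, the two members are about the same in the mean share of their change in bond order that the two forming bonds have made, the share of its change in bond order that N5-C9 has made and the share of its change in bond order that N4-C6 has made, all at the transition state. On the position along the path, the transition state is early in both members. For the evenness of the two forming bonds, the synchronicity at the transition state of the (trimethylsilyl)methyl member, 0.92, is smaller than that at the transition state of the vinyl member, 0.98.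

At the product end of the step, the reaction energy in electronic energy between the separate, relaxed molecules of the two sides at ωB97M-V/def2-TZVP//B3LYP-D3(BJ)/def2-SVP in the gas phase for the vinyl member, -74.4 kcal/mol, is higher than that for the (trimethylsilyl)methyl member, -79.7 kcal/mol. For the method that produced the geometries, the barrier in electronic energy above the separated molecules at B3LYP-D3(BJ)/def2-SVP in the gas phase for the (trimethylsilyl)methyl member, 10.6 kcal/mol, is lower than that for the vinyl member, 12.2 kcal/mol.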